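To start, the groups on the reacting atoms, read off the drawing: `C[C:2](=O)[O:3]/[CH:1]=[N:5]/c1ccoc1>>C[C:2](=O)[N:5](c1ccoc1)[CH:1]=[O:3]`. As drawn, from left to right, this step is a Mumm rearrangement. The reactant is an acyl imidate. C1 carries one hydrogen, a double bond to N5 and a single bond to O3. N5 carries a furan ring, attached through the ring carbon once removed from the ring oxygen. O3 links C1 to C2, the carbonyl carbon of an acetyl group, whose remaining partners are a methyl group and an unlabelled carbonyl oxygen. The reacting atoms make up a chain of four, N5, C1, O3, C2, with N5 and C2 at its ends. N5-C2 forms and O3-C2 breaks, and C2 passes from O3 to N5, taking its methyl group and carbonyl oxygen along. C1-O3 rises to a double bond and C1-N5 drops to a single bond. The product is an imide: N5 now bears three groups, namely the furan ring, the acetyl group and a formyl group made up of C1, its hydrogen and O3. The barriers told here are electronic energies, all at B3LYP-D3(BJ)/def2-SVP; a barrier is counted from the reactant at its lowest located minimum; the geometries are those optimised in the gas phase, and a solvent model enters by single-point energies on them. For this step a barrier of 19.1 kcal/mol in a conductor-like polarizable continuum model of acetonitrile stands beside one of 18.6 kcal/mol in the SMD (solvation model based on density) continuum model of acetonitrile; that makes a shift of -0.5 kcal/mol. With 155 steps of this class counted, the shift of the barrier has -0.5 kcal/mol as its median and -0.8 kcal/mol to -0.3 kcal/mol as the span of eight in ten; this step belongs to those counted and lies within that span. Turning to a further step of this class, take 0.5 kcal/mol off the value in the conductor-like model of acetonitrile, and the result estimates that step's barrier in the SMD model of acetonitrile, the margin being 0.3 kcal/mol, the span's greatest distance from the median; that margin is on the change of model alone; the margin of this class is larger than half of its median shift (0.3 kcal/mol against 0.5 kcal/mol): in eight of ten counted steps the barrier shifts the same way, by -0.8 kcal/mol at one end and -0.3 kcal/mol at the other. For the step at hand, 19.1 kcal/mol less 0.5 kcal/mol gives 18.6 kcal/mol, the very value computed in the SMD model of acetonitrile, to the tenth; the barrier in the conductor-like model of acetonitrile, left as it is, lies 0.5 kcal/mol from the value computed in the SMD model of acetonitrile.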